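`CO[C:2][O:5]C.CC[C:8](C(=O)OC)=[CH2:4]`

Let us begin with what sits on the reacting atoms. C2 carries two methoxy groups, one of them through O5, and nothing else. C8 carries an ethyl group and an ester group, and it is double-bonded to C4, a bare methylene end. We write the whole thing on the board: `CO[C:2][O:5]C.CC[C:8](C(=O)OC)=[CH2:4]>>CC[C@:8]1(C(=O)OC)[C@:2](OC)([O:5]C)[CH2:4]1`

As drawn, from left to right, this step is an addition of a singlet carbene to an alkene (cyclopropanation).

Two bonds form, C2-C4 and C2-C8, and C4-C8 drops to a single bond. The product carries a three-membered ring.

What can we reason from the drawing alone? The forecaster reasoned that two oxygen lone pairs would donate into the empty p orbital of C2. It expected a nucleophilic carbene. It expected the lone pair on C2 to lean toward C4, the end of an alkene conjugated with the ester group. The forecaster concluded that this matched approach should ease the barrier.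

The forecaster reasoned that trading a pi bond and a carbene for two sigma bonds should release energy. It expected the loss of oxygen donation at C2 to temper that release. The quaternary C8 next to a carbon with two methoxy groups should temper it further.

Now to the height of the climb. Before any figure goes on the board, we agree that barriers are counted from the separated molecules; unless something else is named they are given in electronic energy, in the gas phase, at ωB97M-V/def2-TZVP//B3LYP-D3(BJ)/def2-SVP. The calculation gives a 10.4 kcal/mol barrier in electronic energy above the separated molecules at ωB97M-V/def2-TZVP//B3LYP-D3(BJ)/def2-SVP in the gas phase.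

The blind forecast of 9.0 kcal/mol for the barrier in electronic energy above the separated molecules at ωB97M-V/def2-TZVP//B3LYP-D3(BJ)/def2-SVP in the gas phase lies 1.4 kcal/mol under the calculated value and counts as a hit.

The same saddle point carries other numbers, and we take them in turn. With zero-point energy we write an 11.7 kcal/mol barrier in electronic energy with zero-point energy above the separated molecules at ωB97M-V/def2-TZVP//B3LYP-D3(BJ)/def2-SVP in the gas phase. Next on the board stands an 11.3 kcal/mol barrier in enthalpy above the separated molecules at ωB97M-V/def2-TZVP//B3LYP-D3(BJ)/def2-SVP in the gas phase. Turning to free energy, we have a 24.8 kcal/mol barrier in free energy (harmonic, 1 atm) above the separated molecules at ωB97M-V/def2-TZVP//B3LYP-D3(BJ)/def2-SVP in the gas phase. The treatment of the low modes then leaves us with a 25.3 kcal/mol barrier in free energy (low modes after Grimme, 1 atm) above the separated molecules at ωB97M-V/def2-TZVP//B3LYP-D3(BJ)/def2-SVP in the gas phase.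

The standard state for dissolved species is a concentration of a mole per litre, where the gas convention takes a pressure of an atmosphere.

On that footing the harmonic treatment gives a 22.9 kcal/mol barrier in free energy (harmonic, 1 M) above the separated molecules at ωB97M-V/def2-TZVP//B3LYP-D3(BJ)/def2-SVP in the gas phase. With the low modes after Grimme we arrive at a 23.4 kcal/mol barrier in free energy (low modes after Grimme, 1 M) above the separated molecules at ωB97M-V/def2-TZVP//B3LYP-D3(BJ)/def2-SVP in the gas phase.

Where does the step lead? The path ends with a reaction energy of -33.2 kcal/mol in electronic energy between the minima at the two ends of the path at ωB97M-V/def2-TZVP//B3LYP-D3(BJ)/def2-SVP in the gas phase. We also note a reaction energy of -34.6 kcal/mol in electronic energy between the minima at the two ends of the path at B3LYP-D3(BJ)/def2-SVP in the gas phase. The two sides show a reaction energy of -38.5 kcal/mol in electronic energy between the separate, relaxed molecules of the two sides at ωB97M-V/def2-TZVP//B3LYP-D3(BJ)/def2-SVP in the gas phase.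

The blind forecast of -30.0 kcal/mol for the reaction energy in electronic energy between the separate, relaxed molecules of the two sides at ωB97M-V/def2-TZVP//B3LYP-D3(BJ)/def2-SVP in the gas phase lies 8.5 kcal/mol over the calculated value.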